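Two bonds have to be made in `CC(=O)[C:6]#[N+:5][N-:1]C.[CH2:3]=[CH2:4]>>CC(=O)[C:6]1=[N:5][N:1](C)[CH2:4][CH2:3]1`: C6-C3 and N1-C4. Neither partner loses an atom, and no pair of bonded atoms comes apart in the drawing. C3-C4 drops to a single bond. C6-N5 stands as a triple bond on the left of the arrow and as a double bond on the right. The step drawn here, read from left to right, is a 1,3-dipolar cycloaddition of a nitrile imine to an alkene.

In `C[N-:1][N+:5]#[C:6]C(C)=O`, C6 carries an acetyl group and is joined to N5, which bears the formal positive charge; N1 bears the formal negative charge and a methyl group. The partner `[CH2:3]=[CH2:4]` has two methylene ends, C3 and C4. C3 goes to C6 and C4 goes to N1, the two ends of the chain of three atoms C6, N5, N1. N5 takes up no new bond and stays between them. In the product `CC(=O)[C:6]1=[N:5][N:1](C)[CH2:4][CH2:3]1`, a five-membered ring runs through C6, N5, N1, C4 and C3, the acetyl group stays on C6, the methyl group stays on N1, and the formal charges are gone. The drawing fixes the atoms that join; the heights and the positions along the path have to come from the calculation.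

For the bonds, the bond orders are of Wiberg's kind, in the IAO basis and the charges are IAO charges. For the heights, energies are given in electronic energy at B3LYP-D3(BJ)/def2-SVP in the gas phase and a barrier is counted from the complex of the two partners, unless something else is named. Two atom pairs are the ones to read along the path, C6 with C3 and N1 with C4. 2% of the way along the stretch of the path in which the bonds change, the electronic energy at B3LYP-D3(BJ)/def2-SVP in the gas phase lies 3.9 kcal/mol above the complex of the two partners; C6-C3 measures 2.64 Å (bond order 0.07), N1-C4 measures 2.80 Å (0.05).

How high is the barrier that the path has to cross? The calculation finds a 6.0 kcal/mol barrier above the complex of the two partners, in electronic energy at B3LYP-D3(BJ)/def2-SVP in the gas phase. Beside it stands a 7.7 kcal/mol barrier above the complex of the two partners, in electronic energy at ωB97M-V/def2-TZVP//B3LYP-D3(BJ)/def2-SVP in the gas phase. Where along the stretch does the transition state lie? 25% of the stretch of the path in which the bonds change lies before the transition state. How far have the two forming bonds come at that point? Early or late is judged here by the bond orders: on average the two forming bonds have come 18% of their way at the transition state (early under 40%, late over 60%), which makes it early; the place on the way, in per cent of the stretch, is a second measure. The path runs in one stage.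

Where do C6-C3 and N1-C4 stand at the close of the stretch, and where does the energy lie relative to the complex of the two partners? 100% of the way along the stretch of the path in which the bonds change, the electronic energy at B3LYP-D3(BJ)/def2-SVP in the gas phase lies 49.2 kcal/mol below the complex of the two partners; C6-C3 measures 1.52 Å (bond order 0.98), N1-C4 measures 1.66 Å (0.89). From the point at 100% of that stretch the energy has 16.5 kcal/mol yet to fall to the minimum at the product end of the path. The step as drawn has a -65.7 kcal/mol reaction energy between the minima at the two ends of the path, in electronic energy at B3LYP-D3(BJ)/def2-SVP in the gas phase.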